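A: Start from the drawing, `[N:2]#[C:7][CH2:6][CH2:9][C:4]#[CH:3]`. A cyano group, N2 and C7, sits on the methylene carbon C6. C6 is joined to a second methylene carbon, C9, and C9 carries a terminal alkyne, C4 and C3, with one hydrogen on C3.

B: And the product?

A: `[N:2](=[C:7]=[CH2:6])[CH:3]=[C:4]=[CH2:9]`. C3-N2 forms and C9-C6 breaks. C6-C7 rises to a double bond and C4-C9 rises to a double bond, while N2-C7 and C3-C4 drop from triple to double bonds, so each methylene carbon becomes the end of a cumulated unit. No hydrogen changes its place. The six reacting atoms N2, C7, C6, C9, C4 and C3 make up a ring in the transition state.

B: What would one expect from the structures alone?

A: The forecaster pictured a cyclic shift of six electrons with no intermediate, so it expected a single saddle. The forecaster reasoned that the cumulated product should lie above the reactant. It thought that this should push the saddle only slightly, and its guess was a saddle near the middle. On the sequence, the forecaster judged the nitrogen end a poor partner and expected the terminal alkyne carbon to keep its alkyne character near the saddle, so the cleavage would run ahead of the new bond. For the height, the forecaster argued that both linear units would have to distort, and it guessed a barrier on that reasoning.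

B: Then walk the path. What are the conventions?

A: For the energies, barriers are counted from the minimum at the reactant end of the path; unless something else is named they are given in electronic energy, in the gas phase, at B3LYP-D3(BJ)/def2-SVP. For the bonds, bond orders are Wiberg bond orders in the IAO basis.

B: Take a point on the climb and look at the gap between N2 and C3 and at the bond between the two methylene carbons.

A: The calculation gives that at 25% of the stretch of the path in which the bonds change the electronic energy at B3LYP-D3(BJ)/def2-SVP in the gas phase is 37.9 kcal/mol above the minimum at the reactant end of the path, with C3-N2 at 2.02 Å (bond order 0.24), C9-C6 at 1.82 Å (0.78).

B: Where does the saddle sit from there?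

A: According to the calculation, the transition state comes at 46% of the stretch of the path in which the bonds change. On its position, the blind forecast that the transition state would be central holds: judged by how far the bond changes have come, the transition state is central.

B: How high is it?

A: The calculation gives a barrier of 47.8 kcal/mol in electronic energy above the minimum at the reactant end of the path at B3LYP-D3(BJ)/def2-SVP in the gas phase. On the same geometries it gives a barrier of 55.5 kcal/mol in electronic energy above the minimum at the reactant end of the path at ωB97M-V/def2-TZVP//B3LYP-D3(BJ)/def2-SVP in the gas phase.

B: And the guessed height?

A: Here the blind forecast of 37.0 kcal/mol for the barrier in electronic energy above the minimum at the reactant end of the path at B3LYP-D3(BJ)/def2-SVP in the gas phase came out 10.8 kcal/mol too low.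

B: Now the sequence of the two sigma bonds. Where does each pass its midpoint?

A: In the calculation, C3-N2 reaches half of its change at 42% of the stretch of the path in which the bonds change, and C9-C6 reaches half of its change at 45% of that stretch. On the sequence, the blind forecast that C9-C6 would change before C3-N2 along the path does not hold: along the path C3-N2 and C9-C6 change together.

B: Is there any pause or second phase along the way?

A: On the shape of the path, the forecast that the path would run in one stage holds: along the path the bonds change in one stage.

B: Then the far end. What do the new bond and the old one look like there, and where is the energy?

A: The calculation gives that at 100% of the stretch of the path in which the bonds change the electronic energy at B3LYP-D3(BJ)/def2-SVP in the gas phase is 30.5 kcal/mol above the minimum at the reactant end of the path, with C3-N2 at 1.46 Å (bond order 0.97), C9-C6 at 3.02 Å (0.03).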